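Question: which bonds are made and broken in `C[C@@:3]12[CH:11]=[CH:4][C@@H:2]([C:10](=O)[O:8]1)[CH:1]=[C:7]2C(F)(F)F>>C[c:3]1[cH:11][cH:4][cH:2][cH:1][c:7]1C(F)(F)F.O=[C:10]=[O:8]`, and what stands on each side?

The step drawn here, read from left to right, is a retro-Diels-Alder loss of carbon dioxide from the bicyclic adduct of a 2-pyrone and an alkyne.

C2-C10 and C3-O8 are the two bonds that have to break, and no bond between atoms unlinked in the reactant has to be made. The reactant is bicyclic, with C3 and C2 as its bridgeheads. Three two-atom bridges link them: C11 and C4, joined by a double bond; C7 and C1, joined by a double bond; and O8 and C10, a lactone bridge in which C10 also carries a carbonyl oxygen. C3 carries a methyl group, C7 a trifluoromethyl group, and C1, C2, C4 and C11 one hydrogen atom each. The product side holds two separate molecules. One is carbon dioxide, made up of C10, its carbonyl oxygen and O8, and here O8-C10 rises to a double bond. The other is a benzene ring with the ring atoms C3, C11, C4, C2, C1 and C7, bearing the methyl group on C3 and the trifluoromethyl group on the neighbouring C7. In that ring, C2-C4, C2-C1, C11-C3 and C3-C7 gain double-bond character, and C4-C11 and C1-C7, the two double bonds of the reactant, become bonds of the benzene ring.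

A reaction energy is the difference between the separate, relaxed molecules of the two sides; the energies are electronic, in the gas phase; one set of geometries, optimised at B3LYP-D3(BJ)/def2-SVP, serves both levels. This step's reaction energy is -45.2 kcal/mol at M06-2X/def2-TZVP and -42.3 kcal/mol at ωB97M-V/def2-TZVP: a shift of +2.9 kcal/mol. Among the 367 steps counted for this class, shifts run from +2.4 kcal/mol to +3.2 kcal/mol in eight cases of ten, with a median of +2.7 kcal/mol; this step, one of those counted, lies inside that span. As to a further step of the class, add 2.7 kcal/mol to the value at M06-2X/def2-TZVP, and the result estimates its reaction energy at ωB97M-V/def2-TZVP, give or take 0.5 kcal/mol (how far the span above reaches from its median); the margin is on the shift between the two levels alone, not on how accurate either level is. This step by the rule: -45.2 kcal/mol plus 2.7 kcal/mol comes to -42.5 kcal/mol; the calculation at ωB97M-V/def2-TZVP has -42.3 kcal/mol; the difference, 0.2 kcal/mol, is inside the margin.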